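`FC/[C:1](=[O+:8]/[O-:7])[CH2:9]F`

H9-O7 and H9-C9 are the bonds to be made and broken in the reaction `FC/[C:1](=[O+:8]/[O-:7])[CH2:9]F>>FC/[C:1]([O:8][OH:7])=[CH:9]\F`. As drawn, from left to right, this step is a 1,4-shift of a hydrogen from the syn alkyl group of a carbonyl oxide to its end oxygen. On the left stands a carbonyl oxide whose carbon C1 carries two fluoromethyl groups and a double bond to O8. O8 bears a formal positive charge, and its neighbour O7, the end oxygen, bears a formal negative charge. One of the two fluoromethyl carbons is C9, which holds a fluorine and two hydrogens, H9 among them. On the right stands a neutral hydroperoxide, in which O7 carries the former H9 and is joined through O8 to C1. H9-O7 is the new bond, and H9-C9 is lost. C9-C1 rises to a double bond, and C1-O8 drops to a single bond. At the new alkene end, C9 bears a fluorine and one hydrogen. The energies are electronic, in the gas phase; both levels are run on one set of geometries, from B3LYP-D3(BJ)/def2-SVP; by reaction energy is meant the difference between the reactant and the product, each at its lowest located minimum. At M06-2X/def2-TZVP this step's reaction energy is -23.0 kcal/mol; at ωB97M-V/def2-TZVP it is -21.3 kcal/mol, a shift of +1.7 kcal/mol. For this class (62 counted steps), the median shift is +1.7 kcal/mol, with eight of ten between +1.3 kcal/mol and +2.2 kcal/mol; this step is among those counted and lies inside that span. On a further step of the class, its reaction energy at M06-2X/def2-TZVP plus 1.7 kcal/mol stands for the one at ωB97M-V/def2-TZVP, give or take 0.5 kcal/mol (how far that span reaches from its median); the margin is on the shift between the two levels alone, not on how accurate either level is. Worked on this step, -23.0 kcal/mol plus 1.7 kcal/mol makes -21.3 kcal/mol: the value at ωB97M-V/def2-TZVP, to the tenth.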